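`Cc1ccc([C@@H:7]([O:2][C:5](C)=[O:8])[CH3:1])cc1>>C[C:5]([OH:8])=[O:2].Cc1ccc([CH:7]=[CH2:1])cc1`

`COC(=O)c1ccc([C@H:7]([CH3:1])[O:2][C:5](C)=[O:8])cc1>>COC(=O)c1ccc([CH:7]=[CH2:1])cc1.C[C:5](=[O:2])[OH:8]`

Each of the two reactions drawn here, read from left to right, is an ester pyrolysis (syn elimination of an acid from a carboxylic or carbonic ester).

The single change between the two structures is the aryl group on C7: its ring carries a methyl group in the 4-methylphenyl member and a methoxycarbonyl group in the 4-(methoxycarbonyl)phenyl member. Each reactant is an acetate ester. C7 bears one hydrogen, the methyl carbon C1, the aryl ring and O2; O2 links C7 to the acyl carbon C5, and C5 holds the carbonyl oxygen O8 and a methyl group. H1 is one of the three hydrogens on C1. The same changes take place in both reactions. The H1-O8 bond forms, the H1-C1 bond breaks and the C7-O2 bond breaks. C1-C7 rises to a double bond, O2-C5 rises to a double bond and C5-O8 drops to a single bond. At the transition state C1, H1, O8, C5, O2 and C7 form a ring of six atoms. The aryl ring is joined directly to C7, an atom that loses a bond; the group that differs stands further off, at the para position of the ring, and none of its atoms is a reacting atom. The methoxycarbonyl group is itself an ester group, and its bonds stay as drawn. The products of each reaction are acetic acid, made up of C5, O2, O8, H1 and the methyl group on C5, and a styrene, whose vinyl unit is C7 and C1 and whose ring keeps the substituent of its member.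

Both levels use one set of geometries, optimised at B3LYP-D3(BJ)/def2-SVP; every barrier below is an electronic energy in the gas phase; gaps of 1.0 kcal/mol or less are left uncalled; both members' barriers are counted from the reactant at its lowest located minimum. At M06-2X/def2-TZVP one finds a barrier of 51.3 kcal/mol for the 4-methylphenyl member and of 52.7 kcal/mol for the 4-(methoxycarbonyl)phenyl member; the gap is 1.4 kcal/mol, and the lower barrier is the 4-methylphenyl member's. The 4-methylphenyl member comes to a barrier of 48.7 kcal/mol at ωB97M-V/def2-TZVP, the 4-(methoxycarbonyl)phenyl member to one of 50.0 kcal/mol; the gap is 1.3 kcal/mol, and the lower barrier is the 4-methylphenyl member's. The change from M06-2X/def2-TZVP to ωB97M-V/def2-TZVP moves the 4-methylphenyl member's barrier by -2.6 kcal/mol and the 4-(methoxycarbonyl)phenyl member's by -2.7 kcal/mol; taken as the 4-(methoxycarbonyl)phenyl member's barrier less the 4-methylphenyl member's, the gap is +1.4 kcal/mol at M06-2X/def2-TZVP and +1.3 kcal/mol at ωB97M-V/def2-TZVP, a move of 0.1 kcal/mol. Across 154 counted pairs of 164 reactions in this class, a single barrier moves by a median of 2.5 kcal/mol, the gap of a pair by a median of 0.3 kcal/mol, signs left aside; eight of ten gaps stay within 0.8 kcal/mol; of the 100 pairs whose gap is called at M06-2X/def2-TZVP, the order at ωB97M-V/def2-TZVP is the same in 98, the reverse in none and too close to call in 2; the count takes in this pair too. As for a further pair of this class, the gap at ωB97M-V/def2-TZVP is usually found within 0.8 kcal/mol of the gap at M06-2X/def2-TZVP; the barriers themselves move at least twice as far: 2.5 kcal/mol in the median against 0.3 kcal/mol; the 0.8 kcal/mol comes from the spread of the gaps' moves and says nothing of the error of either level. For this pair the gap's move is 0.1 kcal/mol: within the 0.8 kcal/mol that covers eight cases of ten; and the order stands: the lower barrier is the 4-methylphenyl member's at M06-2X/def2-TZVP and at ωB97M-V/def2-TZVP.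

How often such an estimate holds was counted on some computed cases of the class; for further cases it may hold less often.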